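`N/[C:3]([CH:7]=O)=[C:9](\N)[CH:6]=O`

Which bonds between C3, C6, C7 and C9 have to be made and broken in `N/[C:3]([CH:7]=O)=[C:9](\N)[CH:6]=O>>N[C:3]#[C:9]N.O=[CH:7][CH:6]=O`?

A class means here the same pattern of bonds that form, break or change their order, between the same elements; its members are steps of two public data sets, computed anew.

One bond forms: C6-C7, between the two formyl carbons. Two bonds break: C9-C6 and C3-C7, each of which joins a formyl carbon to a carbon of the alkene. C9-C3, the double bond of the reactant, changes its order in the same step. All four of these bonds lie among the same four carbon atoms. The nitrogen and oxygen atoms stay attached to the same carbons on both sides of the arrow.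

What is the starting molecule? It is one open-chain alkene with four substituents on its double bond, and its two alkene carbons are C3 and C9. C3 bears an amino group and the formyl group of C7. C9 bears an amino group and the formyl group of C6. As drawn, the two amino groups stand on one side of the double bond and the two formyl groups on the other.

What else sits at the reacting atoms? C6 and C7 each carry one hydrogen and one doubly bonded oxygen. C3 and C9 carry no hydrogen.

What links the reacting atoms at the saddle point? There they form a ring of four atoms, made up of C3, C9, C6 and C7.

What comes out? Two molecules leave the step. One is an alkyne with a triple bond between C3 and C9, and each of these carbons now bears an amino group as its one substituent. The other is glyoxal, held by the new bond C6-C7.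

The geometries come from B3LYP-D3(BJ)/def2-SVP; the barriers, electronic energies in the gas phase, count from the minimum at the reactant end of the path. The barrier of this step: 93.4 kcal/mol at B3LYP/def2-SVP; 93.6 kcal/mol at B3LYP-D3(BJ)/def2-SVP; the move, +0.2 kcal/mol. Eight of ten of the 64 steps of its class computed alike show a move between -0.8 kcal/mol and +0.5 kcal/mol, with a median of -0.1 kcal/mol: this step lies inside that span. Between B3LYP/def2-SVP and B3LYP-D3(BJ)/def2-SVP the class's median move is small, -0.1 kcal/mol: on a next step of this class computed alike it is the allowance that counts: 0.7 kcal/mol around the barrier at B3LYP/def2-SVP with the median added, as in eight of ten or more of these steps. This step's own sum, 93.3 kcal/mol, misses its barrier at B3LYP-D3(BJ)/def2-SVP by 0.3 kcal/mol: within the allowance; with nothing added the two barriers lie 0.2 kcal/mol apart; this step is one of the 64 steps counted.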